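`[H]/[N:4]=[C:8](/[O:1]C)[C:6](C)=[C:3]=[NH:7]`

Four atoms make up the ring in which the bonds change: O1, C8, C6 and C3. In the reactant `[H]/[N:4]=[C:8](/[O:1]C)[C:6](C)=[C:3]=[NH:7]` the methoxy oxygen O1 sits on C8, the carbon that also carries the imine nitrogen N4. C8 is joined to C6, which bears a methyl group, and C6 is joined to C3, the middle carbon of the cumulated end that closes with N7. In the product `[H]/[N:7]=[C:3](\[O:1]C)[C:6](C)=[C:8]=[NH:4]` the methoxy group stands on C3. The C8-O1 bond breaks and the O1-C3 bond forms, and the two ends of the molecule trade their roles.

What has to be known about such a shift? How high is the barrier, counted from where, and how long does a molecule wait before going over the barrier?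

As for the convention, barriers are counted from the minimum at the reactant end of the path; unless something else is named they are given in free energy (low modes after Grimme, 1 M), in the gas phase, at ωB97M-V/def2-TZVP//B3LYP-D3(BJ)/def2-SVP. For the methoxy shift the calculation finds a 38.1 kcal/mol barrier in free energy (low modes after Grimme, 1 M) above the minimum at the reactant end of the path at ωB97M-V/def2-TZVP//B3LYP-D3(BJ)/def2-SVP in the gas phase.

What does a barrier say about time? A rate constant here is what transition state theory gives for a free-energy barrier at one stated temperature, for the gas phase. A half-life is the time after which half of the starting molecules are left at that rate constant.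

Transition state theory turns the barrier into an Eyring rate constant of 5.0 x 10^-9 s-1 at 393 K (120 °C), from the free energy (low modes after Grimme, 1 M) barrier carried to that temperature. This yields a half-life of 4.4 y at 393 K (120 °C), from the free energy (low modes after Grimme, 1 M) barrier carried to that temperature. Such a time is counted in years.

How firmly do these figures stand?

None of these times is sharper than the barrier behind it, and a barrier at this level may be off by 3 to 5 kcal/mol, which at room temperature is a factor of about 160 to 4,600 in rate.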